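The hydrogen member: `C1C[C@H:8]2[N:5]=[N:2][C@@H:6]1[CH:7]=[N:9]2>>C1C[CH:8]=[N:9][CH:7]=[CH:6]1.[N:2]#[N:5]`. The nitro member: `O=[N+]([O-])[C@@H]1C[C@H:8]2[N:5]=[N:2][C@@H:6]1[CH:7]=[N:9]2>>O=[N+]([O-])[C@@H]1C[CH:8]=[N:9][CH:7]=[CH:6]1.[N:2]#[N:5]`. The two reactions drawn here belong to one class: read from left to right, each is a retro-Diels-Alder loss of dinitrogen from the bridged adduct of an azine and an alkene or allene.

One group separates the two structures: the nitro member carries a nitro group where the hydrogen member carries a hydrogen, on one carbon of the saturated bridge. Each reactant is a bicycle with bridgehead carbons C6 and C8, joined by three bridges of two atoms each. One bridge is N2 and N5, a nitrogen-nitrogen double bond, with N2 on C6 and N5 on C8. Another is C7 and N9, a carbon-nitrogen double bond, with C7 on C6 and N9 on C8. The third is two ring carbons, both methylene in the hydrogen member. In the nitro member, the carbon of this bridge that is bonded to C6 bears the nitro group. That unlabelled carbon is not a reacting atom: it stands next to C6, one end of the breaking C6-N2. In both reactions C6-N2 breaks and N5-C8 breaks. C6-C7 rises to a double bond, C8-N9 rises to a double bond, N2-N5 rises to a triple bond, and N9-C7 drops to a single bond. N2 and N5 leave as dinitrogen. The other product is a six-membered ring of five carbons and N9, and in the nitro member the nitro group stays on that ring.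

Two barriers that lie 1.0 kcal/mol or less apart count as too close to call; either member's barrier starts from the reactant at its lowest located minimum; the numbers compared are barriers at B3LYP-D3(BJ)/def2-SVP in the gas phase; each structure is optimised at B3LYP-D3(BJ)/def2-SVP, and the harmonic frequencies are computed on it at the same level; zero-point-corrected means that the zero-point energy of the harmonic vibrations is added to the electronic energy. The hydrogen member's barrier stands at 7.7 kcal/mol and the nitro member's at 6.6 kcal/mol in electronic energy: the nitro member has the lower barrier, by 1.1 kcal/mol. In the zero-point-corrected energy, the hydrogen member has a barrier of 5.8 kcal/mol and the nitro member one of 4.7 kcal/mol, a gap of 1.1 kcal/mol with the nitro member as the lower. The barriers move by -1.9 kcal/mol for the hydrogen member and by -1.9 kcal/mol for the nitro member between electronic energy and the zero-point-corrected energy: taken as the nitro member's barrier less the hydrogen member's, the gap is -1.1 kcal/mol before the change and after, the same to the tenth. Taking the counted pairs of the class together, 416 pairs of 385 reactions, a gap moves by 0.1 kcal/mol in the median where a barrier moves by 1.9 kcal/mol (sizes alone), and by 0.1 kcal/mol or less in eight pairs of ten; where the gap is called in electronic energy, in 71 pairs, the order holds in the zero-point-corrected energy in 59, turns in none and is too close to call in 12; this pair is one of those counted. Where a further pair of the class comes in, the gap in the zero-point-corrected energy is estimated as the gap in electronic energy, plus or minus 0.1 kcal/mol in eight cases of ten; against a gap's 0.1 kcal/mol, a barrier's own median move is 1.9 kcal/mol: twice as much or more; how true the harmonic treatment is lies outside these numbers. This pair's own move of the gap, 0.0 kcal/mol, lies within the 0.1 kcal/mol that covers eight cases of ten; and the order stands: the lower barrier is the nitro member's in electronic energy and in the zero-point-corrected energy.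

How often such an estimate holds was counted on some computed cases of the class; for further cases it may hold less often.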